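`C/[C:8](=[N:4]\N)[NH:3][C:5](=O)O`

C5-N4 has to be made and N3-C5 has to be broken in this step: `C/[C:8](=[N:4]\N)[NH:3][C:5](=O)O>>[H]/[N:3]=[C:8](\C)[N:4](N)[C:5](=O)O`. In this step, as in every member of its class, a carbon-nitrogen bond forms, a carbon-nitrogen bond breaks, a carbon-nitrogen single bond becomes a double bond and a carbon-nitrogen double bond becomes a single bond; the members are steps that start from one molecule, all from two public data sets and recomputed here. Membership goes by the changing bonds and by which of them share an atom, not by what else the molecule bears; the largest member has 9 non-hydrogen atoms. The reactant is an open chain built around C8. C8 carries a methyl group, a double bond to N4 and a single bond to N3. N4 bears an amino group, and this amino group and the methyl group are drawn on the same side of the C8-N4 double bond. N3 bears one hydrogen and C5, the carbon of a carboxyl group with its carbonyl oxygen and its hydroxyl group. The step carries C5, with both its oxygens, from N3 across to N4. At the saddle point the reacting atoms form a ring of four atoms: C5, N3, C8 and N4. In the product, N3-C8 rises to a double bond, and N3 bears its hydrogen and nothing else beyond C8. C8-N4 drops to a single bond, and N4 now has three single bonds, to C8, to the amino nitrogen and to C5. The geometries come from B3LYP-D3(BJ)/def2-SVP; the barriers, electronic energies in the gas phase, count from the minimum at the reactant end of the path. The barrier of this step: 49.0 kcal/mol at M06-2X/def2-TZVP; 47.3 kcal/mol at ωB97M-V/def2-TZVP; the move, -1.7 kcal/mol. The class's own record, 83 steps computed alike: a median move of -1.7 kcal/mol, eight of ten from -2.7 kcal/mol to -1.2 kcal/mol: this step lies inside that span. The barrier at M06-2X/def2-TZVP with the class's median added came within 1.0 kcal/mol of the barrier at ωB97M-V/def2-TZVP in eight of ten or more of these steps: allow for as much on a next step of the class. Taken as it is, this step's barrier at M06-2X/def2-TZVP misses the one at ωB97M-V/def2-TZVP by 1.7 kcal/mol; the class's median added gives a sum of 47.3 kcal/mol, 0.0 kcal/mol away: within the allowance. The 83 steps counted include this step.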